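`[Rh+2:1]<-1<-2<-3<-4(<-[c]5(C)[c]1(C)[c]4(C)[c]2(C)[c-]35C)(<-[n:4]1c2nc(C)ccc2cnc1-c1c(OC)ccc[cH:3]1)[O:2]C(C)=[O:5]`

Look first at the organic partner, an aryl ring on a fused pyrimidine, held on Rh1 through the ring nitrogen N4, with a methoxy group on the ring carbon at one side of the link and C3 at the other: `[Rh+2:1]<-1<-2<-3<-4(<-[c]5(C)[c]1(C)[c]4(C)[c]2(C)[c-]35C)(<-[n:4]1c2nc(C)ccc2cnc1-c1c(OC)ccc[cH:3]1)[O:2]C(C)=[O:5]>>[Rh+2:1]<-1<-2<-3<-4<-5([c:3]6c(-c7[n:4]5c5c(ccc(C)n5)cn7)c(ccc6)OC)(<-[c-]5([c]4(C)[c]1(C)[c]3(C)[c]25C)C)<-[O:2]=C([OH:5])C`. A neural network potential named OrbMol v2 supplied the structures and energies. What sits on the metal, besides N4? The ligands of Rh1 at the start include pentamethylcyclopentadienyl and acetate. In the acetate, O2 is the oxygen on the metal and O5 is the carbonyl oxygen. An arrow shows a ligand atom that lends electrons to the metal, and neighbouring carbons with arrows are held side-on as one unit. What happens to these atoms in the step? The step is a metalation of an aromatic carbon by rhodium, with the proton passed to a bound carboxylate. In the drawing Rh1-C3 and H3-O5 form while C3-H3 breaks. The complex bears one positive charge, and no counterion was included. What lies around this step? The earlier and later steps of the cycle were left out.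

Before you see any result, follow a forecaster who was given the drawing, the kind of step and a note on the starting form, and no number. It pictured a crowded, cationic rhodium centre in which O5 served as the internal base, swinging toward H3 while the aryl ring rotated to bring C3 up to Rh1. It reasoned that this happened in one concerted saddle point through a ring of six atoms, with the positive metal acidifying C3-H3 through a contact with that bond and O5 taking the proton with little charge building on carbon. It judged such steps usually modest, helped by the cationic gas-phase setting, yet it counted three costs: the bulky ring on the metal, the pressure from N4 beside the ring fusion, and the methoxy group, which twisted the aryl ring at the start. It set aside any direct electronic effect of that group, as it lay remote from C3. For the end of the step, it weighed the lost rhodium-oxygen and carbon-hydrogen bonds against a strong rhodium-aryl bond and an oxygen-hydrogen bond, with acetic acid left weakly bound through its carbonyl oxygen, and it judged the balance slightly uphill from strain in the chelate. At the saddle point it pictured the bond from C3 to Rh1 as nearly formed and C3-H3 as well stretched.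

Now the calculation. OrbMol v2 aims to copy ωB97M-V/def2-TZVPD; a small network trained at that level on like steps corrected the electronic energies. The barrier is counted from the form with a free carboxylate arm, not from the chelate. The zero is the first minimum, with gas-phase electronic energy. What does the step cost you? It takes a climb of 9.3 kcal/mol to the saddle point. The barrier comes from a single initial conformer. On the barrier the forecaster named 15.0 kcal/mol, which is 5.7 kcal/mol too high. Electronic energies contain no zero-point energy, while a hydrogen moves in this step. Where does the step finish? The step ends 6.3 kcal/mol below its start. The guess for the end minus the start, 2.0 kcal/mol, was 8.3 kcal/mol too high.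

What about the geometry? Rh1-C3 moves from 2.71 Å through 2.23 Å at the top to 2.03 Å. On Rh1-C3 in the transition state the forecaster named 2.24 Å, which is 0.01 Å too long. C3-H3 is 1.08 Å at the outset and 1.34 Å at the top. The forecast of 1.35 Å for C3-H3 at the transition state came out 0.01 Å too long. H3-O5 is 1.31 Å at the top and 0.98 Å at the finish. Rh1-O2 is 2.05 Å at the outset, 2.10 Å at the top and 2.17 Å at the finish. The angle C3-H3-O5 is 165° at the top. The angle N4-Rh1-C3 is 76° at the top and 78° at the finish, and at the top the angle O2-Rh1-C3 comes to 101°.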